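How high is the barrier in the following step at rhodium? The step runs thus: `[Rh+2:6]<-1<-2<-3<-4(<-[cH]5[cH]1[cH]4[cH-]2[cH]35)([O:2]C(C(C)(C)C)=[O:5])<-[n:4]1c(ccc(n1)Cl)-c1[cH:3]cc(n2nc(C(C)C)cc21)OC>>[Rh+2:6]<-1<-2<-3<-4<-5(<-[O:2]=C(C(C)(C)C)[OH:5])(<-[cH]6[cH]1[cH-]4[cH]3[cH]62)[c:3]1cc(OC)n2c(c1-c1[n:4]5nc(cc1)Cl)cc(C(C)C)n2`. What happens here is a carbon-hydrogen cleavage at rhodium in which a bound carboxylate takes the hydrogen. Arrows in the drawing mark atoms through which ligands lend electrons to the metal, and arrows from neighbouring carbons stand together for one side-on hold. Behind energies and geometries stands a neural network potential named OrbMol v2. The ligands of Rh6 at the start include cyclopentadienyl and pivalate, and N4 of a pyridazine ring that carries chlorine sits on the metal as well. That ring joins the arene at the carbon beside C3. The arene also belongs to a fused pair of rings, with a methoxy group on the ring of C3, an isopropyl group on the other, and a nitrogen at the fusion. The drawing leaves it out, but at the start C3 is in contact with Rh6. The pivalate holds Rh6 through O2, and O5 stands free of the metal. In the drawing Rh6-C3 and H3-O5 form while C3-H3 breaks. The system holds a single positive charge, and the counterion was left out. Opening the carboxylate chelate comes before this step and is not in the barrier.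

A blind forecast was drawn up from the kind of step, the drawing and a short note on the start, with no number in hand. The forecaster reasoned that an unsubstituted cyclopentadienyl rhodium cation was electrophilic and open enough to favour a start in which C3 already leaned on Rh6 and N4 held the arene close. With O5 free and near H3, little reorganisation seemed necessary, and the barrier was taken to be modest, chiefly the price of carrying the proton across to O5 through the ring formed at the saddle point. The bulky group of the pivalate was given little weight beyond a slight gain in basicity, while the methoxy group and the fused electron-rich ring were thought to make C3 more nucleophilic (mistakenly in the case of the methoxy group, which is meta to C3 and cannot donate to it by resonance), and the new metallacycle was charged only a little strain. For the end, the forecaster set a strong Rh6-C3 bond against neutral pivalic acid held through its carbonyl O2, a weaker donor than the carboxylate, and judged the exchange only slightly downhill. At the saddle point, Rh6-C3 was pictured as almost formed and C3-H3 as clearly stretched, with the proton roughly shared between C3 and O5 though somewhat nearer carbon.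

OrbMol v2 aims to copy ωB97M-V/def2-TZVPD; a small network taught at that level on similar steps corrected its electronic energies. Electronic energies hold no zero-point energy, and a hydrogen moves in this step. The zero is the starting minimum, with gas-phase electronic energy. The first minimum faces a climb of 7.4 kcal/mol to the saddle point. The path was followed from a single starting conformer. The guess for the barrier, 9.0 kcal/mol, turned out 1.6 kcal/mol too high. The step ends 16.2 kcal/mol below its start, which leaves 23.6 kcal/mol for the reverse step. The guess for end minus start, -3.0 kcal/mol, ended up 13.2 kcal/mol too high.

The end form holds pivalic acid on Rh6 through O2, with the former H3 now on O5, and C3 shares a ring with Rh6 and N4. Rh6-C3 goes from 2.63 Å through 2.21 Å at the transition state to 2.02 Å; the guess for Rh6-C3 at the saddle, 2.20 Å, was 0.01 Å too short. C3-H3 is 1.08 Å in the first minimum and 1.28 Å at the transition state; the guess for C3-H3 in the transition state, 1.36 Å, lay 0.08 Å too long. At the transition state H3-O5 is 1.40 Å, in the second minimum 0.98 Å, and the angle C3-H3-O5 is 159° at the saddle. Rh6-O2 is 2.04 Å in the first minimum, 2.06 Å at the saddle point and 2.14 Å in the second minimum, and the angle O2-Rh6-C3 is 103° in the transition structure. The angle N4-Rh6-C3 goes from 77° in the transition structure to 78° in the second minimum. Only this step of the cycle was calculated.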